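Which bonds have to be made and broken in `C[C:1](Cl)=[C:3]=O.CCC[CH:6]=[O:4]>>CCC[C@@H:6]1[C@:1](C)(Cl)[C:3](=O)[O:4]1`? Two bonds form: C1-C6 and C3-O4. Each of them joins an atom of one molecule to an atom of the other. C1-C3 drops to a single bond. C6-O4 drops to a single bond as well. Those four bonds are the whole of the change as drawn, and every other bond in the two molecules stands on both sides of the arrow.

As drawn, from left to right, this step is a [2+2] cycloaddition of a ketene with a carbonyl compound to a beta-lactone.

What does the ketene bring to the reacting atoms? In `C[C:1](Cl)=[C:3]=O`, C1 is doubly bonded to C3, and C3 is doubly bonded to an oxygen that carries no label. C1 bears two groups, a methyl group and a chlorine atom. C3 bears nothing beyond C1 and that oxygen.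

What does the other molecule bring? The aldehyde `CCC[CH:6]=[O:4]` is butanal. Its C6 is doubly bonded to O4 and bears one hydrogen and a propyl group. O4 is bonded to C6 alone and carries no further group.

What is the product like? The product `CCC[C@H]1OC(=O)[C@@]1(C)Cl` holds a four-membered ring of three carbon atoms and one oxygen atom. Going round it in `CCC[C@@H:6]1[C@:1](C)(Cl)[C:3](=O)[O:4]1`, C1 is bonded to C3, C3 to O4, O4 to C6, and C6 back to C1.

Where have the groups ended up? C1 now has four neighbours: the methyl group, the chlorine atom, C3 and C6. C6 also has four: the propyl group, its hydrogen, O4 and C1. The two substituted ring carbons are therefore neighbours, and both are stereocentres as drawn. C3 keeps its unlabelled oxygen as a carbonyl group and stands between C1 and O4, so the ring is a lactone. O4 now has two ring neighbours, C3 and C6. The methyl group and the chlorine atom sit on the ring carbon next to the carbonyl group, and the propyl group sits on the ring carbon next to O4.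

A bond's progress is the share made of its change in Wiberg bond order from end to end of the path; the energies, electronic, in the gas phase, at B3LYP-D3(BJ)/def2-SVP, count from the complex of the two partners. 23.7 kcal/mol is the barrier, -31.3 kcal/mol the reaction energy. At the saddle point C1-C6 measures 2.62 Å (bond order 0.24) and C3-O4 measures 1.57 Å (bond order 0.64).

On the mean the two forming bonds have come 43% of their way at the saddle point; the 342 steps of its class computed alike show a median of 34%, eight of ten between 29% and 41%: this step lies over the upper end of that span. Halved at the median of their reaction energies, -30.7 kcal/mol, these steps show a median of 32% at the saddle points of the more downhill half and of 36% in the other half: 4 points apart, the more downhill half the less far along, but step by step the tie is weak (a correlation of +0.33 between reaction energy and progress; under +0.50): in this class the two halves do not part clearly; this step is of the more downhill half. Its class beside two others computed alike, in the order of their median reaction energies; each gives that median and the median of how far the bonds have come at the saddle points: a 1,3-dipolar cycloaddition of a nitrile ylide to an alkyne, 46 steps: -91.5 kcal/mol, 16%; this step's class, 342 steps: -30.7 kcal/mol, 34%; a [1,5]-sigmatropic shift of a silyl group around a cyclopentadiene ring, 152 steps: +1.4 kcal/mol, 51%. In this step's class the bonds have come within 7 points of the class's median in eight of ten or more of the steps: so much to allow for on a next step of the class.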